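`C/[N:5]=[C:2](\N)[CH2:8][N:4]=O`

N4-N5 to make and C8-N4 to break: keep those two bonds in view as you read this reaction: `C/[N:5]=[C:2](\N)[CH2:8][N:4]=O>>C[N:5]([N:4]=O)[C:2](N)=[CH2:8]`. The bonds that change in this step: a nitrogen-nitrogen bond forms, a carbon-nitrogen bond breaks, a carbon-carbon single bond becomes a double bond and a carbon-nitrogen double bond becomes a single bond; the members of its class, steps that start from one molecule, drawn from a public data set and recomputed here, share this pattern. The class takes in which changing bonds share an atom and leaves out all else in a structure; in size the members go up to 9 non-hydrogen atoms. What are you looking at in the reactant? An open-chain amidine. Its central carbon C2 carries an amino group, the methylene carbon C8 and a double bond to N5. N5 bears a methyl group. C8 bears a nitroso group, and N4 is the nitrogen of that group, double-bonded to oxygen. Which atoms take part in the change? Four of them: N4, C8, C2 and N5. Trace the chain and you see N4 and N5 at its two ends, with C8 and C2 between them. At the saddle point these reacting atoms form a ring of four atoms. So what is new in the product? The nitroso group stands on N5, through the new bond N4-N5, and C8-N4 is lost. C8-C2 rises to a double bond, and C2-N5 drops to a single bond. N5 now bears the methyl group, N4 and C2, all by single bonds. C8 is a methylene end, and C2 bears the amino group and N5 beside its double bond to C8. In this class one molecule passes through the saddle point; its barriers here are measured from the minimum at the reactant end of the path, at B3LYP-D3(BJ)/def2-SVP, gas phase, on that level's own geometries and harmonic frequencies. Vibrations keep half a quantum each even at absolute zero: the zero-point energy; its change on the way to the saddle point goes into the barrier. This step has an electronic barrier of 27.4 kcal/mol; with zero-point energy it stands at 25.7 kcal/mol: a correction of -1.7 kcal/mol. 56 steps of the class are counted: their median correction is -2.1 kcal/mol, and four of five run from -2.8 kcal/mol to -1.5 kcal/mol; this step's correction lies inside that range. Taking 2.1 kcal/mol off the electronic barrier of each of these steps gave the one with zero-point energy to within 0.7 kcal/mol in at least four cases in five: the margin to keep. 27.4 kcal/mol less 2.1 kcal/mol leaves 25.3 kcal/mol; computed: 25.7 kcal/mol; the gap, 0.4 kcal/mol, lies inside the margin. With the geometries unchanged, a better level, ωB97M-V/def2-TZVP, gives this step an electronic barrier of 38.2 kcal/mol.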